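`COC(=O)[C:8](C#N)=[N+:9]=[N-:6].N#C[CH:3]=[CH2:7]`

How far along its path does the saddle point of this step lie, and where does it stand among the steps of its class?

As drawn, C8 of the diazo compound `COC(=O)[C:8](C#N)=[N+:9]=[N-:6]` carries a methyl ester group and a cyano group, each joined to C8 through its own carbon, and C8 bears no hydrogen. In the alkene `N#C[CH:3]=[CH2:7]`, C3 carries a cyano group and one hydrogen, and C7 is a methylene end with two hydrogens and no group on it. The whole step as drawn is `COC(=O)[C:8](C#N)=[N+:9]=[N-:6].N#C[CH:3]=[CH2:7]>>COC(=O)[C@@:8]1(C#N)[N:9]=[N:6][CH2:7][C@H:3]1C#N`. As drawn, from left to right, this step is a 1,3-dipolar cycloaddition of a diazo compound to an alkene.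

Take the diazo compound atom by atom. C8 is double-bonded to N9, N9 is double-bonded to N6, N9 bears the formal positive charge and N6 the formal negative charge, and N6 is the terminal atom of the chain. In the alkene, C3 and C7 are joined by a double bond. Two bonds form in this step: C8-C3 is a new bond from the diazo carbon to the alkene carbon with the cyano group, and N6-C7 is a new bond from the terminal nitrogen to the methylene end. C8-N9 drops to a single bond, and C3-C7 drops to a single bond. N9-N6 is drawn as a double bond in `COC(=O)C(C#N)=[N+]=[N-]` and again in `COC(=O)[C@@]1(C#N)N=NC[C@H]1C#N`.

In the product, C8, N9, N6, C7 and C3 make up a ring of five atoms, and N9 and N6 carry no formal charge. C8 is now a ring carbon with four single bonds, to the ester carbon, the cyano carbon, N9 and C3. C3 keeps its cyano group and its hydrogen, and its ring neighbours are C8 and C7. C7 is a methylene group between N6 and C3. The ring carbons C8 and C3 are adjacent stereocentres, each drawn with a defined configuration, so the two cyano groups end up on neighbouring ring atoms. At the saddle point the reacting atoms C8, N9, N6, C7 and C3 form a ring of five atoms, and the two forming bonds there are C8-C3 and N6-C7.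

Energies are electronic, at B3LYP-D3(BJ)/def2-SVP in the gas phase, counted from the complex of the two partners; how far a bond has come means the share made of its change in Wiberg bond order between the path's two ends. This step's barrier is 22.2 kcal/mol and its reaction energy -10.7 kcal/mol. The saddle point has C8-C3 at 2.27 Å (bond order 0.33) and N6-C7 at 1.98 Å (bond order 0.48). There the two forming bonds have come 41% of their way on the mean; in its class, 657 steps computed alike, the median is 34% and eight of ten lie between 27% and 39%: this step lies over the upper end of that span. Halved at the median of their reaction energies, -23.3 kcal/mol, these steps show a median of 32% at the saddle points of the more downhill half and of 37% in the other half: in this class the bonds have come less far at the saddle points of the more downhill steps; this step is of the less downhill half. The 87 classes computed alike, cut in three by their median reaction energies: in the most downhill third (-107.9 kcal/mol to -31.5 kcal/mol) the classes' saddle points lie at a median of 27%, in the middle third at 39%, in the third at the uphill end (-9.5 kcal/mol to +39.7 kcal/mol) at 51%; this step's class, at -23.3 kcal/mol, is of the middle third; for related steps textbooks know this direction, the more downhill the earlier the saddle point, as the Hammond postulate. In this step's class the bonds have come within 7 points of the class's median in eight of ten or more of the steps: so much to allow for on a next step of the class; less far the more downhill that next step is. For steps of this kind the more reliable ωB97M-V/def2-TZVP puts the reaction energy about 8 kcal/mol lower than B3LYP-D3(BJ)/def2-SVP does, which would make it about -19 kcal/mol for this step. At ωB97M-V/def2-TZVP the median reaction energy for this step's class would be about -31 kcal/mol in place of -23.3 kcal/mol.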